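Question: for the cycloaddition `Cl/[CH:7]=[CH:4]\[CH:9]=[CH2:3].O=C1C=CC(=O)[CH:2]=[C:8]1Cl>>O=C1C=CC(=O)[C@@H:2]2[CH2:3][CH:9]=[CH:4][C@H:7](Cl)[C@:8]12Cl`, how does the computed barrier differ among three levels of theory applied to one set of optimised geometries?

Answer. Begin with the groups on the reacting atoms. In the diene `Cl/[CH:7]=[CH:4]\[CH:9]=[CH2:3]`, C7 carries a chlorine and a hydrogen, while C3 is an unsubstituted methylene end; C4 and C9 are the inner carbons. In the quinone `O=C1C=CC(=O)[CH:2]=[C:8]1Cl`, the reacting double bond C2-C8 lies in a six-membered ring, each of its carbons being joined to a carbonyl carbon; C8 carries a chlorine, C2 a hydrogen. The second ring double bond of the quinone bears only hydrogens and stays as drawn.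

Two bonds form: C3-C2 joins the methylene end to the hydrogen-bearing carbon, and C7-C8 is the new bond between the two chlorine-bearing carbons. C3-C9, C4-C7 and C2-C8 each drop to a single bond, and C9-C4 rises to a double bond. The product is `O=C1C=CC(=O)[C@@]2(Cl)[C@@H](Cl)C=CC[C@@H]12`. At the saddle point the reacting atoms form a ring of six atoms, and its shape is exo. The saddle point and the minima on both sides were optimised at B3LYP-D3(BJ)/def2-SVP in the gas phase; the other two levels are single points on those geometries.

What does each of the other levels do to the barrier, and how high is it at each?

As a convention, energies are given in electronic energy at B3LYP-D3(BJ)/def2-SVP in the gas phase, unless something else is named, and a barrier is counted from the separated molecules.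

The shifts come before the barriers. Set against B3LYP-D3(BJ)/def2-SVP, M06-2X/6-311+G(d,p)//B3LYP-D3(BJ)/def2-SVP raises the barrier, counted from the separated molecules, by 3.9 kcal/mol, both in electronic energy in the gas phase. For the third level, set against B3LYP-D3(BJ)/def2-SVP, ωB97X-D/def2-SVP//B3LYP-D3(BJ)/def2-SVP raises the barrier, counted from the separated molecules, by 6.0 kcal/mol, both in electronic energy in the gas phase.

Now the barriers themselves, in the same order of levels: on the geometries optimised at B3LYP-D3(BJ)/def2-SVP, the saddle point's and those of the minima on both sides, the barrier in electronic energy above the separated molecules in the gas phase comes to 15.8 kcal/mol at B3LYP-D3(BJ)/def2-SVP, 19.7 kcal/mol at M06-2X/6-311+G(d,p) and 21.8 kcal/mol at ωB97X-D/def2-SVP.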